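The reactant is a bicyclic lactone, `COC(=O)[C:8]1=[CH:4][C@H:5]2[C:11](=O)[O:7][C@@H:9]1[C:10](C)=[C:6]2C=O`. C5 and C9 are its two bridgeheads. C5 carries the lactone carbonyl carbon C11 and stands next to C6, which bears the aldehyde group. C9 carries the ring oxygen O7 and stands between C8, which bears the ester group, and C10, which bears the methyl group. One ring double bond joins C4 to C8, and another joins C6 to C10.

The whole change is drawn as `COC(=O)[C:8]1=[CH:4][C@H:5]2[C:11](=O)[O:7][C@@H:9]1[C:10](C)=[C:6]2C=O>>COC(=O)[c:8]1[cH:4][cH:5][c:6](C=O)[c:10](C)[cH:9]1.O=[C:11]=[O:7]`.

The step drawn here, read from left to right, is a retro-Diels-Alder loss of carbon dioxide from the bicyclic adduct of a 2-pyrone and an alkyne.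

Two bonds break, C5-C11 and C9-O7. The six-membered carbon ring of the reactant becomes the benzene ring of `COC(=O)c1ccc(C=O)c(C)c1`, and the bridge leaves as `O=C=O`.

The forecaster judged the barrier by comparison with related bridged lactones, and it thought the ester group on C8 and the aldehyde group on C6 should help. The forecaster reasoned that C9-O7 would break earlier than C5-C11, since a polar carbon-oxygen bond should run ahead of a stiffer carbon-carbon bond. The forecaster expected a large driving force from the new benzene ring and the carbon dioxide, and it concluded that the transition state should be early. The forecaster assumed a single transition state between the two ends, and it expected the path to run without an intermediate plateau.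

Now the calculation. The level is B3LYP-D3(BJ)/def2-SVP in the gas phase and the energies are given in electronic energy, unless something else is named; a barrier is counted from the minimum at the reactant end of the path. The charges are IAO charges and the bond orders are of Wiberg's kind, in the IAO basis.

The two bonds to watch are C5-C11 and C9-O7: at 3% of the stretch of the path in which the bonds change the electronic energy at B3LYP-D3(BJ)/def2-SVP in the gas phase is 5.9 kcal/mol above the minimum at the reactant end of the path, with C5-C11 at 1.57 Å (bond order 0.86), C9-O7 at 1.58 Å (0.82).

Where does the transition state lie? The transition state lies at 37% of the stretch of the path in which the bonds change. The blind forecast that the transition state would be early does not hold: judged by how far the bond changes have come at the transition state, 41% on average (under 40% early, over 60% late), the transition state is central; the per cent of the stretch says where it lies on the way, which is another measure.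

How high is the barrier? The calculation gives a barrier in electronic energy above the minimum at the reactant end of the path at ωB97M-V/def2-TZVP//B3LYP-D3(BJ)/def2-SVP in the gas phase that comes to 21.2 kcal/mol. The path itself has a barrier in electronic energy above the minimum at the reactant end of the path at B3LYP-D3(BJ)/def2-SVP in the gas phase that comes to 17.0 kcal/mol. The blind forecast of 26.0 kcal/mol for the barrier in electronic energy above the minimum at the reactant end of the path at B3LYP-D3(BJ)/def2-SVP in the gas phase lies 9.0 kcal/mol over the calculated value.

Do the two bonds change together or one after the other? The blind forecast that C9-O7 would change before C5-C11 along the path has the numbers leaning its way: they put C9-O7 ahead, though not by enough on every measure for a firm call. Bond by bond, C9-O7 is half changed at 37% of the stretch of the path in which the bonds change, and C5-C11 is half changed at 49% of that stretch.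

In how many stages does the path run? The blind forecast that the path would run in one stage holds: along the path the bonds change in one stage.

Back to C5-C11 and C9-O7: at 77% of the stretch of the path in which the bonds change the electronic energy at B3LYP-D3(BJ)/def2-SVP in the gas phase is 4.7 kcal/mol below the minimum at the reactant end of the path, with C5-C11 at 2.17 Å (bond order 0.18), C9-O7 at 2.20 Å (0.08).

At 77% of that stretch the path is not yet at its end: the energy there lies 44.6 kcal/mol above the minimum at the product end of the path. The step as a whole has a reaction energy in electronic energy between the minima at the two ends of the path at B3LYP-D3(BJ)/def2-SVP in the gas phase that comes to -49.3 kcal/mol.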